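`C=CC[N+:7](=[CH2:4])[O-:2].C[C:5](C(F)(F)F)=[CH2:3]>>C=CC[N:7]1[CH2:4][C@:5](C)(C(F)(F)F)[CH2:3][O:2]1`

`C=CC[N+:7](=[CH2:4])[O-:2].CO[C:5](C)=[CH2:3]>>C=CC[N:7]1[CH2:4][C@@:5](C)(OC)[CH2:3][O:2]1`

The two reactions shown share their class: either one, taken from left to right as drawn, is a 1,3-dipolar cycloaddition of a nitrone to an alkene.

One group is changed between the two drawings: the trifluoromethyl member carries a trifluoromethyl group on C5, and the methoxy member carries a methoxy group there. The left-hand side of each reaction holds two separate molecules. One is the nitrone, identical in both members, with a double bond C4-N7, a positive charge on N7 and a negative charge on O2. The other is an alkene with a double bond C5-C3, a methylene end at C3, and a methyl group and the changed group on C5. The right-hand side holds one neutral molecule with a five-membered ring running N7, C4, C5, C3, O2 and back to N7. In both members, C4-C5 and O2-C3 are new bonds. C4-N7 drops to a single bond, C5-C3 drops to a single bond, and the two formal charges are gone. The changed group stands directly on C5, an atom whose bonds change: on the left-hand side C5 is an alkene carbon, and on the right-hand side it is the ring carbon joined to both C3 and C4. The atom attached to C5 is the group's carbon in the trifluoromethyl member and the group's oxygen in the methoxy member.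

The reaction energies compared come from the single level B3LYP-D3(BJ)/def2-SVP, for the gas phase; which member has the lower, that is the more negative, reaction energy is said only for differences above 1.0 kcal/mol; reactants and products keep the structures optimised at B3LYP-D3(BJ)/def2-SVP, where their harmonic frequencies are computed as well; right-hand side less left-hand side, taken between the separate, relaxed molecules of the two sides: that is either member's reaction energy; in the free energies the temperature is 298.15 K and each molecule is an ideal gas at 1 atm; both reactions join two molecules into one; the entropy lost with the free motion of two molecules enters only the free energy, with a plus sign. The trifluoromethyl member has a reaction energy of -31.7 kcal/mol in electronic energy, the methoxy member one of -23.9 kcal/mol; the two differ by 7.8 kcal/mol, with the trifluoromethyl member the lower. Taken in free energy, the reaction energy is -12.9 kcal/mol in the trifluoromethyl member's case and -6.5 kcal/mol in the methoxy member's; the two differ by 6.4 kcal/mol, with the trifluoromethyl member the lower. The methoxy member's reaction energy less the trifluoromethyl member's equals the energy of an exchange on paper, in which the methoxy member's reaction runs forwards and the trifluoromethyl member's backwards. The shifts from electronic energy to free energy are +18.8 kcal/mol (the trifluoromethyl member) and +17.4 kcal/mol (the methoxy member); the difference reads +7.8 kcal/mol in electronic energy and +6.4 kcal/mol in free energy and so changes by 1.4 kcal/mol. For 286 pairs from 353 reactions of the class, one reaction energy shifts by 17.5 kcal/mol and a pair's difference by 0.5 kcal/mol (median sizes); in eight pairs out of ten the difference changes by 1.0 kcal/mol at most; of 195 pairs with a lower member in electronic energy, that member is still the lower in free energy in 174, the other one in none, and the call is too close in 21; this pair is part of that count. For a pair of the class that was not counted, the difference in free energy can be put equal to the one in electronic energy, a rule that is off by 1.0 kcal/mol or less eight times out of ten; the ranking is kept in 174 of 195 ranked pairs; for a single reaction energy the median shift is 17.5 kcal/mol, two times the difference's 0.5 kcal/mol or more; the counts compare one setting with the other and give no verdict on the harmonic treatment. For this pair the rule is off by 1.4 kcal/mol, a miss outside the 1.0 kcal/mol that covers eight pairs in ten; the trifluoromethyl member stays the lower member, in electronic energy and in free energy.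

How often such an estimate holds was counted on some computed cases of the class; for further cases it may hold less often.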